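`C1O[C@H]1[CH2:1][OH:3]`

You need H3-H1 made, and C1-H1 and O3-H3 broken: what does that look like as drawn? Here is the step: `C1O[C@H]1[CH2:1][OH:3]>>[H][H].C1O[C@H]1[CH:1]=[O:3]`. The bonds that change in this step: a hydrogen-hydrogen bond forms, a carbon-hydrogen bond breaks, a hydrogen-oxygen bond breaks and a carbon-oxygen single bond becomes a double bond; the members of its class, steps that start from one molecule, drawn from two public data sets and recomputed here, share this pattern. Membership goes by the changing bonds and by which of them share an atom, not by what else the molecule bears; the largest member has 9 non-hydrogen atoms.

What do you have at the start? One molecule, an epoxide: a three-membered ring of two carbons and one oxygen, with a hydroxymethyl group on the ring carbon that is the stereocentre. Every reacting atom belongs to that side chain. C1 is its carbon, and it bears four things: the ring carbon, O3, H1 and a second hydrogen that carries no label. O3 bears C1 and H3, and nothing else. Where are the two hydrogens that matter? H1 stands on carbon and H3 on oxygen, on neighbouring atoms joined by a single bond. The reacting atoms are four, then: C1, O3, H3 and H1. At the saddle point they form a ring of four atoms. C1-H1 breaks and O3-H3 breaks in the same step; H3-H1 forms, and O3-C1 rises to a double bond. What do you have at the end? Two molecules: a hydrogen molecule made of H3 and H1, and an aldehyde whose carbon C1 bears O3 through the new double bond, its one remaining hydrogen and the ring carbon.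

The two barriers are taken from the minimum at the reactant end of the path; one level serves throughout, B3LYP-D3(BJ)/def2-SVP, for geometries and harmonic frequencies too; free energies are for an ideal gas at 1 atm, 298.15 K; in this class one molecule passes through the saddle point. To reach a free energy of activation the electronic barrier is corrected for zero-point energy, for thermal enthalpy and, through minus the temperature times its change, for entropy. -6.4 kcal/mol: that is the correction of this step, whose barrier is 92.3 kcal/mol in electronic energy and 85.9 kcal/mol in free energy. By itself the entropy term is -0.1 kcal/mol: on one molecule's way to the saddle point, translation and nearly all rotation stay as they were. Over 102 counted steps of the class: a median correction of -5.9 kcal/mol, -6.9 kcal/mol to -5.4 kcal/mol for four in five; this step's correction lies inside that range. To estimate a further step of this class, take 5.9 kcal/mol off its electronic barrier and expect to be within 1.0 kcal/mol, as for at least four in five counted steps. The rule's answer for this step is 86.4 kcal/mol, the calculated barrier 85.9 kcal/mol; they part by 0.5 kcal/mol: inside the margin.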